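What can be claimed before any calculation? Only what the drawing holds, and here it is for the 4-fluorophenyl member: `Fc1ccc([N:3]=[N+:5]=[N-:9])cc1.C/[CH:7]=[CH:8]\OC(F)(F)F>>C[C@@H:7]1[N:3](c2ccc(F)cc2)[N:5]=[N:9][C@@H:8]1OC(F)(F)F`. On the azide, N3 bears the 4-fluorophenyl ring, N5 stands in the middle of the chain, and the terminal N9 bears no group. On the alkene `C/[CH:7]=[CH:8]\OC(F)(F)F`, C7 bears a methyl group, and C8 bears an oxygen that carries a trifluoromethyl group. Two bonds form, N3-C7 and N9-C8. C7-C8 drops to a single bond, and N3-N5 drops to a single bond. The reacting atoms N3, N5, N9, C8 and C7 form a ring of five atoms at the transition state.

What differs between the members? The alkene stays the same in all six, and the one change sits on N3, directly on a reacting atom. Five members have a ring bonded to N3 through carbon. In the 3-fluorophenyl member the fluorine stands meta to N3. In the 4-fluorophenyl, 4-chlorophenyl, 4-(trifluoromethyl)phenyl and 4-cyanophenyl members the group stands para, as in `N#Cc1ccc([N:3]=[N+:5]=[N-:9])cc1`. The sixth member has no ring at all: in `C[Si](C)(C)[N:3]=[N+:5]=[N-:9]` N3 is bonded to the silicon of a trimethylsilyl group.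

What should that group do to the barrier? The forecaster reasoned that the azide would be the decisive partner and that its ability to accept electron density into an empty orbital would set the barrier. It reasoned that a ring on N3 would lower the acceptor level and that withdrawing ring groups would lower it further. The forecaster expected the lowest barrier for the 4-cyanophenyl member because the cyano group would be conjugated through the ring to N3. The 4-(trifluoromethyl)phenyl member should come next, its group withdrawing inductively alone. The forecaster judged that meta fluorine would withdraw with no donation in return and that para chlorine would give some density back. The 3-fluorophenyl member was thought to sit slightly below the 4-chlorophenyl member. Para fluorine was thought to be the weakest net acceptor, so the forecaster expected the 4-fluorophenyl member to have the highest barrier among the ring members. The trimethylsilyl member should have the highest barrier of all because silicon would be unable to lower the acceptor orbital as a ring would.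

Those are arguments, and a sceptic wants energies. Unless the sentence names something else, read every energy as electronic energy at ωB97M-V/def2-TZVP on geometries from B3LYP-D3(BJ)/def2-SVP in the gas phase and every barrier as measured from the complex of the two partners.

How high are the six barriers? The blind forecast that the barriers would rise in the order the 4-cyanophenyl member, the 4-(trifluoromethyl)phenyl member, the 3-fluorophenyl member, the 4-chlorophenyl member, the 4-fluorophenyl member and the trimethylsilyl member holds as far as the calculation tells them apart: in rising order of the barrier in electronic energy above the complex of the two partners at ωB97M-V/def2-TZVP//B3LYP-D3(BJ)/def2-SVP in the gas phase: the 4-fluorophenyl member, 27.8 kcal/mol, and the 3-fluorophenyl member, 27.9 kcal/mol, and the 4-(trifluoromethyl)phenyl member, 27.9 kcal/mol, and the 4-cyanophenyl member, 27.9 kcal/mol, and the 4-chlorophenyl member, 28.0 kcal/mol, about the same; the trimethylsilyl member, 30.4 kcal/mol. Across the six members the calculation gives a range of 2.6 kcal/mol between the lowest and the highest value of the barrier in electronic energy above the complex of the two partners at ωB97M-V/def2-TZVP//B3LYP-D3(BJ)/def2-SVP in the gas phase in the series.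

What else changes from member to member? Take the reaction energy first. In rising order of the reaction energy in electronic energy between the minima at the two ends of the path at ωB97M-V/def2-TZVP//B3LYP-D3(BJ)/def2-SVP in the gas phase: the 4-cyanophenyl member, -23.6 kcal/mol, and the 3-fluorophenyl member, -23.5 kcal/mol, and the 4-(trifluoromethyl)phenyl member, -23.5 kcal/mol, and the 4-chlorophenyl member, -23.2 kcal/mol, and the 4-fluorophenyl member, -23.2 kcal/mol, about the same; the trimethylsilyl member, -19.2 kcal/mol.

Now the geometry of the saddle point, one bond at a time. In rising order of the length of N3-C7 at the transition state: the trimethylsilyl member, 2.11 Å; the 3-fluorophenyl member, 2.18 Å, and the 4-(trifluoromethyl)phenyl member, 2.18 Å, and the 4-chlorophenyl member, 2.18 Å, and the 4-fluorophenyl member, 2.18 Å, and the 4-cyanophenyl member, 2.19 Å, about the same.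

Are the two forming bonds equal in length within one member? N3-C7 at the transition state of the trimethylsilyl member, 2.11 Å, and N9-C8, 2.10 Å, are about the same. On the ring side, N3-C7 at the transition state of the 4-fluorophenyl member, 2.18 Å, is longer than N9-C8, 2.10 Å. At the other para group in view, N9-C8 at the transition state of the 4-cyanophenyl member, 2.08 Å, is shorter than N3-C7, 2.19 Å.

A distance still leaves open how much of each bond's change has taken place, and that needs a second measure. Bond orders are Wiberg bond orders in the IAO basis, at B3LYP-D3(BJ)/def2-SVP. N3-C7 stands at 38% of its change in bond order at the transition state of the trimethylsilyl member, and N9-C8 stands at 39% of its change in bond order. N9-C8 and N3-C7 are about equally far along at the transition state of the trimethylsilyl member. What of a member with a ring on N3? N3-C7 stands at 32% of its change in bond order at the transition state of the 4-cyanophenyl member, and N9-C8 stands at 39% of its change in bond order. The transition state is early in all six members.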